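`C[C:6](=O)[O:2]/[CH:7]=[CH:8]\[C:4](c1ccc(Cl)cc1)=[O:1]`

A: Start with the groups on the reacting atoms. C6 is the acetyl carbon, carrying a methyl group and its own carbonyl oxygen, and it sits on O2. O2 is attached to C7, which bears one hydrogen and is double-bonded to C8. C8 is joined to C4, and C4 carries the para-chlorophenyl ring and the carbonyl oxygen O1.

B: Write the step out, then. What must change?

A: Drawn out, it runs `C[C:6](=O)[O:2]/[CH:7]=[CH:8]\[C:4](c1ccc(Cl)cc1)=[O:1]>>C[C:6](=O)[O:1]/[C:4](c1ccc(Cl)cc1)=[CH:8]\[CH:7]=[O:2]`. O1-C6 is the new bond, and O2-C6 breaks. C7-O2 rises to a double bond, and so does C4-C8. C8-C7 drops to a single bond, as does O1-C4. As drawn, from left to right, this step is a 1,5-shift of an acyl group between the two oxygens of an enol ester of a 1,3-dicarbonyl compound.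

B: Where do the structures come from?

A: The saddle point and the minima on both sides were optimised at B3LYP-D3(BJ)/def2-SVP. The other levels are single points on those geometries.

B: Then two things are open. How high is the barrier at each level? And how many kcal/mol separate the levels?

A: Take the heights now. Energies are given in electronic energy at B3LYP-D3(BJ)/def2-SVP in the gas phase, unless something else is named, and a barrier is counted from the reactant at its lowest located minimum. The geometry's own level gives the step a 13.3 kcal/mol barrier in electronic energy above the reactant at its lowest located minimum at B3LYP-D3(BJ)/def2-SVP in the gas phase. One single point gives an 18.0 kcal/mol barrier in electronic energy above the reactant at its lowest located minimum at M06-2X/6-31G(d)//B3LYP-D3(BJ)/def2-SVP in the gas phase. The other gives an 18.3 kcal/mol barrier in electronic energy above the reactant at its lowest located minimum at M06-2X/def2-TZVP//B3LYP-D3(BJ)/def2-SVP in the gas phase.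

B: And the two sides of the step?

A: Reactant and product are separated by a 1.3 kcal/mol reaction energy in electronic energy between the separate, relaxed molecules of the two sides at B3LYP-D3(BJ)/def2-SVP in the gas phase. The single points give a 2.3 kcal/mol reaction energy in electronic energy between the separate, relaxed molecules of the two sides at M06-2X/6-31G(d)//B3LYP-D3(BJ)/def2-SVP in the gas phase. The remaining level gives a 2.5 kcal/mol reaction energy in electronic energy between the separate, relaxed molecules of the two sides at M06-2X/def2-TZVP//B3LYP-D3(BJ)/def2-SVP in the gas phase.

B: Now the barrier again, level against the geometry's own.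

A: Going from B3LYP-D3(BJ)/def2-SVP to M06-2X/6-31G(d)//B3LYP-D3(BJ)/def2-SVP, in electronic energy in the gas phase, raises the barrier, counted from the reactant at its lowest located minimum, by 4.7 kcal/mol.

B: And the remaining level?

A: Going from B3LYP-D3(BJ)/def2-SVP to M06-2X/def2-TZVP//B3LYP-D3(BJ)/def2-SVP, in electronic energy in the gas phase, raises the barrier, counted from the reactant at its lowest located minimum, by 5.1 kcal/mol.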